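Two methyl groups and an acyl group sit on or next to the reacting atoms here: `C/[N:1]=[C:8](\C)[O:2][C:7](=O)C1CCC1>>C[N:1]([C:8](C)=[O:2])[C:7](=O)C1CCC1`. As drawn, from left to right, this step is a Mumm rearrangement.

On the left, N1 carries one methyl group and a double bond to C8, and C8 carries the other methyl group and a single bond to O2. Neither N1 nor C8 bears a hydrogen. O2 is the link to C7, a carbonyl carbon whose remaining neighbour is a ring carbon. That ring is a cyclobutane, with four carbons. The reacting part of the molecule on the left is an open chain in which an imine-type carbon and an acyl group are joined through one oxygen.

The molecule on the right is an imide with the same atoms: N1 stands between two carbonyl groups, an acetyl group through C8 and the ring-bearing acyl group through C7, and its methyl group makes three bonds from N1 to carbon. N1-C7 is the new bond on the product side, and O2-C7 is gone. C8-O2 rises to a double bond, and C8-N1 drops to a single bond.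

Both levels are run on one set of geometries, from B3LYP-D3(BJ)/def2-SVP; reaction energies are differences between the reactant and the product, each at its lowest located minimum; the comparison is of electronic energies in the gas phase. This step's reaction energy is -19.5 kcal/mol at B3LYP-D3(BJ)/def2-SVP and -16.7 kcal/mol at B3LYP-D3(BJ)/def2-TZVP: the reaction energy shifts by +2.8 kcal/mol. Over 147 counted steps of this class, the median shift is +2.1 kcal/mol, with eight of ten between +1.2 kcal/mol and +2.8 kcal/mol; this step, one of those counted, lies at the upper end of that span. Given a further step of the class, add 2.1 kcal/mol to its reaction energy at B3LYP-D3(BJ)/def2-SVP to estimate the one at B3LYP-D3(BJ)/def2-TZVP, usually to within 0.9 kcal/mol (how far the span above reaches from its median); the margin tells how well the one level can stand in for the other in this class, not how accurate either is. This step by the rule: -19.5 kcal/mol plus 2.1 kcal/mol comes to -17.4 kcal/mol, where B3LYP-D3(BJ)/def2-TZVP gives -16.7 kcal/mol, a gap of 0.7 kcal/mol, inside the margin.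

How often such an estimate holds was counted on some computed cases of the class; for further cases it may hold less often.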